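The case under discussion is drawn as `Cc1ccc(/[CH:8]=[CH:1]/[CH2:6][O:5][C:3](C)=[NH:9])cc1>>Cc1ccc([C@@H:8]([NH:9][C:3](C)=[O:5])[CH:1]=[CH2:6])cc1`. On the left, C8 carries a para-methylphenyl group and one hydrogen, and it is double-bonded to C1. C1 is joined to C6, a methylene carbon, and C6 is bound to O5. O5 links to C3, which carries a methyl group and is double-bonded to N9, and N9 bears one hydrogen. On the right, C8 carries the same aryl group and is now bound to N9, while C1 and C6 make up a vinyl end group, with C1 also bound to C8. C3 has its methyl group and is double-bonded to O5.

Reading the two sides, N9-C8 forms and O5-C6 breaks. In the same step, C3-O5 rises to a double bond, N9-C3 drops to a single bond, C6-C1 rises to a double bond and C1-C8 drops to a single bond. As drawn, from left to right, this step is a [3,3]-sigmatropic rearrangement of an allylic imidate to an amide (the Overman type).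

At the saddle point, the reacting atoms form a ring of six atoms in the chair shape. That saddle point and the minima on both sides were optimised at B3LYP-D3(BJ)/def2-SVP in the gas phase, and every other level in this discussion is a single point on those geometries.

What is the barrier at the level of the optimisation, and what reaction energy goes with it? What does each other level give for these two quantities, and by how much does each barrier differ from the reference?

Unless something else is named, barriers are counted from the reactant at its lowest located minimum and given in electronic energy, in the gas phase, at B3LYP-D3(BJ)/def2-SVP. The step then has a barrier that comes to 36.8 kcal/mol above the reactant at its lowest located minimum, in electronic energy at B3LYP-D3(BJ)/def2-SVP in the gas phase. For the drawn change as a whole, the calculation finds a -14.7 kcal/mol reaction energy between the reactant and the product, each at its lowest located minimum, in electronic energy at B3LYP-D3(BJ)/def2-SVP in the gas phase.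

These two numbers serve as the reference for the rest of the discussion. The sequence starts with a level that differs in the name of its functional, moves to one that differs in its basis set, and ends with one that differs in both.

The sequence opens with B3LYP/def2-SVP. The single point there yields a barrier that comes to 40.4 kcal/mol above the reactant at its lowest located minimum, in electronic energy at B3LYP/def2-SVP//B3LYP-D3(BJ)/def2-SVP in the gas phase. The drawn change as a whole comes out as a -12.2 kcal/mol reaction energy between the reactant and the product, each at its lowest located minimum, in electronic energy at B3LYP/def2-SVP//B3LYP-D3(BJ)/def2-SVP in the gas phase. Going from B3LYP-D3(BJ)/def2-SVP to B3LYP/def2-SVP//B3LYP-D3(BJ)/def2-SVP, in electronic energy in the gas phase, raises the barrier, counted from the reactant at its lowest located minimum, by 3.6 kcal/mol.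

What happens when the basis set is exchanged, as in B3LYP-D3(BJ)/6-31G(d)? The step here carries a barrier that comes to 35.7 kcal/mol above the reactant at its lowest located minimum, in electronic energy at B3LYP-D3(BJ)/6-31G(d)//B3LYP-D3(BJ)/def2-SVP in the gas phase. The overall change appears as a -12.8 kcal/mol reaction energy between the reactant and the product, each at its lowest located minimum, in electronic energy at B3LYP-D3(BJ)/6-31G(d)//B3LYP-D3(BJ)/def2-SVP in the gas phase. Going from B3LYP-D3(BJ)/def2-SVP to B3LYP-D3(BJ)/6-31G(d)//B3LYP-D3(BJ)/def2-SVP, in electronic energy in the gas phase, lowers the barrier, counted from the reactant at its lowest located minimum, by 1.1 kcal/mol.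

The closing single point, with a functional and a basis set of its own, places before the reader a barrier that comes to 42.8 kcal/mol above the reactant at its lowest located minimum, in electronic energy at M06-2X/6-311+G(d,p)//B3LYP-D3(BJ)/def2-SVP in the gas phase. For the overall change, the same single point has a -13.2 kcal/mol reaction energy between the reactant and the product, each at its lowest located minimum, in electronic energy at M06-2X/6-311+G(d,p)//B3LYP-D3(BJ)/def2-SVP in the gas phase. Going from B3LYP-D3(BJ)/def2-SVP to M06-2X/6-311+G(d,p)//B3LYP-D3(BJ)/def2-SVP, in electronic energy in the gas phase, raises the barrier, counted from the reactant at its lowest located minimum, by 6.0 kcal/mol.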